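`Br[C:4]([CH:8]=[CH2:9])=[CH2:3].C[CH:6]=[O:2]`

Notes to self, bromodiene plus aldehyde. Bonds to track: C9-C6 forms and C3-O2 forms. That joins the diene `[CH2:9]=[CH:8][C:4](=[CH2:3])Br` to the aldehyde across both of its ends. C8-C4 rises to a double bond. C9-C8, C4-C3 and C6-O2 each drop to a single bond. The reacting atoms form a ring of six at the transition state, exo for both members. The labelled reaction for the methyl member is `Br[C:4]([CH:8]=[CH2:9])=[CH2:3].C[CH:6]=[O:2]>>C[C@H:6]1[CH2:9][CH:8]=[C:4](Br)[CH2:3][O:2]1`.

The one change: the group on C6. The methyl member uses `C[CH:6]=[O:2]`, the trifluoromethyl member uses `[O:2]=[CH:6]C(F)(F)F`. C6 is itself an atom that gains a bond, and it is joined to O2, which gains the other new bond. The diene is identical in both.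

The open questions. What does the swap do to the barrier? What happens to the new bond at C6 itself? What happens to the new bond at O2, one atom away from the group? Where does each step end?

Convention for the energies: barriers are counted from the separated molecules; unless something else is named they are given in electronic energy, in the gas phase, at ωB97M-V/def2-TZVP//B3LYP-D3(BJ)/def2-SVP. For the barrier, the calculation finds that going from the methyl member to the trifluoromethyl member lowers the barrier in electronic energy above the separated molecules at ωB97M-V/def2-TZVP//B3LYP-D3(BJ)/def2-SVP in the gas phase by 9.0 kcal/mol, from 28.8 kcal/mol to 19.8 kcal/mol. On the geometry's own level, the barrier in electronic energy above the separated molecules at B3LYP-D3(BJ)/def2-SVP in the gas phase for the methyl member, 23.5 kcal/mol, is higher than that for the trifluoromethyl member, 13.5 kcal/mol.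

Now the transition states, bond by bond. The group stands on C6. The bond to ask about at that atom is C9-C6. A note on terms for this part: by bond order is meant the Wiberg bond order in the IAO basis, at B3LYP-D3(BJ)/def2-SVP. Computed side by side, the two members are about the same in the C9-C6 distance, the share of its change in bond order that C9-C6 has made and the share of its change in bond order that C3-O2 has made, all at the transition state.

Next stop is O2, the neighbour of C6, and its bond to C3. In the optimised structures C3-O2 at the transition state of the methyl member, 1.99 Å, is shorter than that bond at the transition state of the trifluoromethyl member, 2.07 Å.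

As for the end point of the step, the reaction energy in electronic energy between the separate, relaxed molecules of the two sides at ωB97M-V/def2-TZVP//B3LYP-D3(BJ)/def2-SVP in the gas phase for the trifluoromethyl member, -36.5 kcal/mol, is lower than that for the methyl member, -28.2 kcal/mol.

And the C3-O2 length at the transition state, set against the barrier?

In this pair the lower barrier in electronic energy above the separated molecules at ωB97M-V/def2-TZVP//B3LYP-D3(BJ)/def2-SVP in the gas phase goes with the longer C3-O2 distance at the transition state.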